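A methyl group sits on the diazo carbon of one reactant, and a methyl ester sits on one alkene carbon of the other, in the reaction as drawn: `C[CH:8]=[N+:4]=[N-:2].COC(=O)[C:9]1=[CH:1]C(=O)C=CC1=O>>COC(=O)[C@:9]12C(=O)C=CC(=O)[C@H:1]1[C@H:8](C)[N:4]=[N:2]2`. The step drawn here, read from left to right, is a 1,3-dipolar cycloaddition of a diazo compound to an alkene.

One reactant, `C[CH:8]=[N+:4]=[N-:2]`, is diazoethane. Its diazo group runs from C8 through N4 to the terminal N2, with a formal positive charge on N4 and a formal negative charge on N2, and C8 carries one hydrogen beside the methyl group. The other reactant, `COC(=O)[C:9]1=[CH:1]C(=O)C=CC1=O`, is a six-membered ring with two ketone carbonyl groups set opposite each other. The double bond that reacts is C1-C9. C9 bears the ester group and has no hydrogen, C1 bears a hydrogen, and each of these two ring atoms is bonded to one of the ring carbonyl carbons.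

The product, `COC(=O)[C@@:9]12[N:2]=[N:4][C@@H:8](C)[C@@H:1]1C(=O)C=CC2=O`, is a single neutral molecule with two fused rings. The new bond C8-C1 joins the methyl-bearing carbon to the hydrogen-bearing alkene carbon. The new bond N2-C9 joins the terminal nitrogen to the ester-bearing carbon. Two bonds form, and none of the drawn bonds is lost outright. C8-N4 drops to a single bond, and C1-C9 drops to a single bond. The formal charges on N4 and N2 are gone. The new five-membered ring runs C9, C1, C8, N4, N2, with its two nitrogens joined by a double bond, and it shares the atoms C1 and C9 with the six-membered ring. C1, C8 and C9 are drawn as stereocentres, each with a defined configuration.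

A reaction energy here is the product side's energy less the reactant side's, taken between the separate, relaxed molecules of the two sides; the geometries, the harmonic frequencies and the energies all come from one level, B3LYP-D3(BJ)/def2-SVP in the gas phase; in this class two molecules become one; 298.15 K, every species an ideal gas at 1 atm. This step's reaction energy: -29.3 kcal/mol in electronic energy, -11.4 kcal/mol in free energy; the correction is +17.9 kcal/mol. Two molecules end as one, so free motion has turned into vibration: the entropy term alone comes to +15.0 kcal/mol; the remaining +2.9 kcal/mol of the correction comes from zero-point energy and thermal enthalpy. Whatever the class, over 22,021 computed steps in which two molecules become one, the largest with 28 non-hydrogen atoms, +18.1 kcal/mol is the median correction, and from +16.1 kcal/mol to +19.7 kcal/mol lie four in five; where no class is known, add 18.1 kcal/mol to the electronic reaction energy and keep a margin of 2.0 kcal/mol. The margin is too narrow for some kinds of joining, though, whose correction is only about 15 kcal/mol. Narrowed to this class (719 counted steps) the median correction is +18.4 kcal/mol and four in five fall between +17.2 kcal/mol and +19.5 kcal/mol; the step told here stands inside that range. For a further step of the class: add 18.4 kcal/mol to its electronic reaction energy to obtain the one in free energy; margin 1.2 kcal/mol (how far that range reaches from its median); the two margins come from how far the corrections scatter; the error of the level itself is in neither. Worked on this step, the rule by the count of molecules gives -11.2 kcal/mol; computed: -11.4 kcal/mol; 0.2 kcal/mol apart, inside the count's margin of 2.0 kcal/mol. The class's rule on this step: -29.3 kcal/mol plus 18.4 kcal/mol gives -10.9 kcal/mol, 0.5 kcal/mol from the computed -11.4 kcal/mol, inside the class's margin of 1.2 kcal/mol; of the two the rule by the count of molecules lands nearer. On the same geometries the more reliable ωB97M-V/def2-TZVP gives this step an electronic reaction energy of -36.4 kcal/mol.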